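In `c1ccc([N+:8](=[CH2:9])[O-:5])cc1.CS[C:2]#[C:4]C>>CS[C:2]1=[C:4](C)[O:5][N:8](c2ccccc2)[CH2:9]1` you have two bonds to make, C9-C2 and O5-C4. What has to be broken? Nothing outright, though two drawn multiple bonds give something up: C9-N8 drops to a single bond, and C2-C4, a triple bond on the left, stands as a double bond on the right. Now look at which atoms meet. C9 is the methylene end of `[CH2:9]=[N+:8]([O-:5])c1ccccc1`, O5 is its oxygen, and N8 carries the phenyl ring. In `C[C:4]#[C:2]SC`, C2 bears the methylthio group and C4 bears the methyl group. So C9 ends up joined to C2, O5 ends up joined to C4, and the product holds a five-membered ring of C2, C4, O5, N8 and C9. As drawn, from left to right, this step is a 1,3-dipolar cycloaddition of a nitrone to an alkyne.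

Where was the geometry found? The saddle point and the minima on both sides were optimised at B3LYP-D3(BJ)/def2-SVP, and at the saddle point the reacting atoms form a ring of five atoms. Every other level you meet in this case is a single point on those geometries. So ask yourself two things: how high is the barrier, and how far does its value differ from level to level? Energies are given in electronic energy at B3LYP-D3(BJ)/def2-SVP in the gas phase and a barrier is counted from the separated molecules, unless something else is named.

Start with the level that found the geometry, where the calculation gives a 3.5 kcal/mol barrier above the separated molecules, in electronic energy at B3LYP-D3(BJ)/def2-SVP in the gas phase. For the step as a whole you get a reaction energy that comes to -56.0 kcal/mol between the separate, relaxed molecules of the two sides, in electronic energy at B3LYP-D3(BJ)/def2-SVP in the gas phase.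

Now change the functional and keep the basis set. What comes out? The first single point yields a 7.0 kcal/mol barrier above the separated molecules, in electronic energy at ωB97X-D/def2-SVP//B3LYP-D3(BJ)/def2-SVP in the gas phase. For the whole step it has a reaction energy that comes to -61.1 kcal/mol between the separate, relaxed molecules of the two sides, in electronic energy at ωB97X-D/def2-SVP//B3LYP-D3(BJ)/def2-SVP in the gas phase. And the shift against your starting point? Set against B3LYP-D3(BJ)/def2-SVP, ωB97X-D/def2-SVP//B3LYP-D3(BJ)/def2-SVP raises the barrier, counted from the separated molecules, by 3.5 kcal/mol; both barriers are in electronic energy in the gas phase.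

Next, keep that functional and change the basis set. The second single point brings an 11.0 kcal/mol barrier above the separated molecules, in electronic energy at ωB97X-D/def2-TZVP//B3LYP-D3(BJ)/def2-SVP in the gas phase. The whole step now comes with a reaction energy that comes to -53.1 kcal/mol between the separate, relaxed molecules of the two sides, in electronic energy at ωB97X-D/def2-TZVP//B3LYP-D3(BJ)/def2-SVP in the gas phase. What is the shift this time? Set against B3LYP-D3(BJ)/def2-SVP, ωB97X-D/def2-TZVP//B3LYP-D3(BJ)/def2-SVP raises the barrier, counted from the separated molecules, by 7.5 kcal/mol; both barriers are in electronic energy in the gas phase.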